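Start with the groups at the reacting atoms in `CC[C:8]#[N+:4][N-:1][CH:5]=[CH2:3]>>CC[C:8]1=[N:4][N:1]=[CH:5][CH2:3]1`: an ethyl group sits on C8, and a vinyl group sits on N1, with C5 as its inner carbon and C3 as its methylene end. The step drawn here, read from left to right, is a 1,5-electrocyclisation of an N-vinyl nitrile imine.

What else can you read off the left-hand side? You can trace an open chain of five atoms, running from C8 through N4 and N1 to C5 and on to C3. C8 carries the ethyl group and has a triple bond to N4. N4 bears the formal positive charge, N1 bears the formal negative charge, and a single bond joins the two nitrogens. C5 carries one hydrogen and has a double bond to C3, and C3 carries two hydrogens.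

Where must the new bond go? Look at the two ends of the chain: C8 and C3 are the atoms to join, and C8-C3 forms. Which drawn bonds change to make room for it? C8-N4 drops to a double bond. C5-C3 drops to a single bond. N1-C5 rises to a double bond. Both sides have the same molecular formula, as you can check by counting atoms.

What do you have on the right? You have a five-membered ring, closed by C8-C3, with two neighbouring nitrogens and two double bonds, C8-N4 and N1-C5. Both formal charges are gone, C8 keeps its ethyl group, C5 keeps its one hydrogen, and C3 is now a ring methylene.

Geometries from B3LYP-D3(BJ)/def2-SVP; on them electronic energies in the gas phase, barriers from the reactant at its lowest located minimum. From B3LYP-D3(BJ)/def2-SVP to B3LYP-D3(BJ)/def2-TZVP this step's barrier goes from 17.8 kcal/mol to 16.7 kcal/mol: by -1.1 kcal/mol. For that change the class's median is -1.2 kcal/mol over 99 steps computed alike; eight of ten lie between -1.5 kcal/mol and -0.8 kcal/mol; this step lies inside that span. A next step of this class computed alike: its barrier at B3LYP-D3(BJ)/def2-SVP plus the class's median, give or take 0.4 kcal/mol, is what to expect at B3LYP-D3(BJ)/def2-TZVP: it held in eight of ten or more of these steps. For this step the sum is 16.6 kcal/mol and the barrier at B3LYP-D3(BJ)/def2-TZVP 16.7 kcal/mol: 0.1 kcal/mol apart, within the allowance; with nothing added the two barriers lie 1.1 kcal/mol apart; this step is itself among the 99 steps counted.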